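Which bonds have to be made and broken in `COC(=O)[C:4]1=[C:3](c2ccc(C#N)cc2)[C@H:9]2O[C@@H:6]1[CH:5]=[CH:7]2>>COC(=O)[c:4]1[c:3](-c2ccc(C#N)cc2)[cH:9]o[cH:6]1.[CH:7]#[CH:5]`? Two bonds break, C9-C7 and C6-C5, and every other change among the labelled atoms is a change in the order of a bond that is already there.

The step drawn here, read from left to right, is a retro-Diels-Alder loss of an alkyne from a 7-oxanorbornadiene to a furan.

What is the reactant, atom by atom? It is a bicycle with two bridgehead carbons, C6 and C9. Three bridges join them. One is a single oxygen atom, bonded to both. One is the pair C3 and C4, linked by a double bond, with C3 bonded to C9 and C4 bonded to C6. The third is the pair C5 and C7, also linked by a double bond, with C5 bonded to C6 and C7 bonded to C9. The two bonds that break are the ones that tie this third bridge to the bridgeheads.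

What leaves, and what stays? Once C9-C7 and C6-C5 are broken, C5 and C7 depart as a pair and end as ethyne, `[CH:7]#[CH:5]`, each with the one hydrogen it had in the reactant. The C5-C7 bond rises to a triple bond. What stays is the ring of the oxygen atom, C9, C3, C4 and C6, and that ring is the furan `COC(=O)c1cocc1-c1ccc(C#N)cc1`.

How do the bonds inside that ring change? As the furan is drawn, the C9-C3 bond rises to a double bond, the C4-C6 bond rises to a double bond, and the C3-C4 bond drops to a single bond. C9 and C6 keep their bonds to the oxygen atom.

What sits on the reacting atoms? C4 carries a methyl ester group, attached through its carbonyl carbon. C3 carries a phenyl ring with a cyano group in the para position. C5, C6, C7 and C9 each carry one hydrogen. The ester-bearing C4 stands next to C6, at one end of C6-C5, and the aryl-bearing C3 stands next to C9, at one end of C9-C7. Both substituents remain in the furan, on adjacent carbons, and the ethyne carries hydrogen alone.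

At B3LYP-D3(BJ)/def2-SVP in the gas phase: electronic energies, counted from the minimum at the reactant end of the path; a bond's progress is the share made of its change in Wiberg bond order between the path's two ends. 37.5 kcal/mol up to the saddle point, +11.1 kcal/mol from end to end of the path. The saddle point in numbers: C9-C7 2.22 Å (bond order 0.36) and C6-C5 2.09 Å (bond order 0.42).

60%: so far, on the mean, the two breaking bonds have come at the saddle point; over 90 steps of the class, computed alike, the median is 60%, and the middle eight tenths run from 59% to 62%: this step lies at that median. Cut in two at their median reaction energy, +11.2 kcal/mol, these steps stand so: the less uphill half has its saddle points at a median of 60%, the other half at 61%: within a point of each other: in this class the two halves do not part; this step is of the less uphill half. Beside two other classes computed alike, from the most downhill on, each with its median reaction energy and the median of how far the bonds have come at its saddle points: 120 steps of the kind a 1,3-dipolar cycloaddition of an azomethine imine to an alkene: -37.5 kcal/mol, 31%; 53 steps of the kind a [2+2] cycloaddition of a ketene with an alkene to a cyclobutanone: -28.4 kcal/mol, 41%; this step's own class, 90 steps: +11.2 kcal/mol, 60%. On a next step of this step's class allow for 2 points to either side of the class's median: eight of ten or more of its steps lie within that.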